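The groups around the reacting atoms can be read straight off the drawing: `COC(=O)c1ccc(-c2cc[c:2]([N+:4]#[C-:8])cc2)cc1>>COC(=O)c1ccc(-c2cc[c:2]([C:8]#[N:4])cc2)cc1`. On both sides of the arrow, two benzene rings are joined by a single carbon-carbon bond. One ring carries the methyl ester group at the carbon opposite the ring junction. The other ring holds C2, the ring carbon that carries the reacting group. As drawn, from left to right, this step is a rearrangement of an isocyanide to a nitrile.

On the left, C2 is bonded to N4, and N4 is bonded to C8 by a triple bond. N4 carries a formal plus charge and C8 a formal minus charge, and C8 is the end atom of the chain, with nothing else attached to it. On the right, C2 is bonded to C8, C8 is bonded to N4 by a triple bond, and N4 is the end atom. Neither of the two carries a formal charge there. Read outward from the ring, the three atoms run C2, N4, C8 on the left and C2, C8, N4 on the right.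

Two bonds change in the drawing. C2-C8 forms. C2-N4 breaks. A triple bond between N4 and C8 is drawn on both sides, so that unit stays whole and ends up attached to C2 by its other end.

Next to C2 stand two ring carbons, each carrying a hydrogen and nothing else. Directly opposite C2, across the same ring, sits the carbon that carries the second ring, and the ester group stands at the opposite end of that second ring. Neither the ester group nor the bond between the rings changes in the drawing, and no hydrogen moves. The two sides hold the same atoms, with one reactant and one product. The two rings and the ester group keep their places from left to right, and the reacting group stays at the same ring position, C2. The change is confined to one ring carbon and the two atoms attached through it: C2, N4 and C8.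

Energies are electronic, at B3LYP-D3(BJ)/def2-SVP in the gas phase, counted from the minimum at the reactant end of the path; how far a bond has come means the share made of its change in Wiberg bond order between the path's two ends. This step's barrier is 42.0 kcal/mol and its reaction energy -19.3 kcal/mol. At the saddle point C2-C8 measures 1.63 Å (bond order 0.69) and C2-N4 measures 1.78 Å (bond order 0.45). On the mean the two forming and breaking bonds have come 61% of their way at the saddle point; the 195 steps of its class computed alike show a median of 61%, eight of ten between 53% and 62%: this step lies at that median. Taken class by class, 87 classes computed alike: the classes' saddle points lie at a median of 27% in the third with the most downhill median reaction energies (-107.9 kcal/mol to -31.5 kcal/mol), 39% in the middle third, 51% in the third at the uphill end (-9.5 kcal/mol to +39.7 kcal/mol); this step's class, at -19.3 kcal/mol, belongs to the middle third; for related steps textbooks know this direction, the more downhill the earlier the saddle point, as the Hammond postulate. A next step of this step's class has 8 points to allow for around the class's median: eight of ten or more of its steps keep within that.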